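`C[S:4][O:7][C@H:6](C)[C:3]#[C:8]c1ccc(C#N)cc1`

The left-hand structure as drawn has a methyl group on S4, and S4 is bonded to O7. O7 links sulfur to C6, a stereocentre that bears a methyl group and a hydrogen. C6 is attached to C3, C3 is joined to C8 by a triple bond, and C8 bears a phenyl ring with a cyano group at the position opposite. The reaction as drawn is `C[S:4][O:7][C@H:6](C)[C:3]#[C:8]c1ccc(C#N)cc1>>C[S@@:4](=[O:7])[C:8](c1ccc(C#N)cc1)=[C:3]=[CH:6]C`.

As drawn, from left to right, this step is a [2,3]-sigmatropic rearrangement of a propargylic sulfenate to an allenyl sulfoxide.

Reading the two sides against each other, C8-S4 forms and C6-O7 breaks. C3-C6 rises to a double bond, and so does O7-S4. C3-C8, triple on the left, is double on the right. At the saddle point the reacting atoms form a ring of five atoms. That saddle point and the minima on both sides were optimised at B3LYP-D3(BJ)/def2-SVP in gas phase, and every other level discussed here is a single point on those geometries.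

Two questions are open for this one saddle point. How far does the barrier differ from level to level, and what does the reaction energy come to at each level?

Unless something else is named, barriers are counted from the minimum at the reactant end of the path and given in electronic energy, in the gas phase, at B3LYP-D3(BJ)/def2-SVP.

One change of basis set comes first: in electronic energy in the gas phase, the change from B3LYP-D3(BJ)/def2-SVP to B3LYP-D3(BJ)/6-31G(d)//B3LYP-D3(BJ)/def2-SVP lowers the barrier, counted from the minimum at the reactant end of the path, by 1.4 kcal/mol. Next is a change of functional on the same basis set: in electronic energy in the gas phase, the change from B3LYP-D3(BJ)/def2-SVP to PBE0-D3(BJ)/def2-SVP//B3LYP-D3(BJ)/def2-SVP moves the barrier, counted from the minimum at the reactant end of the path, by 0.6 kcal/mol: the two values count as about the same. Two levels then differ from the starting one in both functional and basis set. For the first of them, in electronic energy in the gas phase, the change from B3LYP-D3(BJ)/def2-SVP to ωB97X-D/def2-TZVP//B3LYP-D3(BJ)/def2-SVP raises the barrier, counted from the minimum at the reactant end of the path, by 1.1 kcal/mol. For the second, in electronic energy in the gas phase, the change from B3LYP-D3(BJ)/def2-SVP to M06-2X/6-311+G(d,p)//B3LYP-D3(BJ)/def2-SVP raises the barrier, counted from the minimum at the reactant end of the path, by 6.0 kcal/mol.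

Now the barriers themselves, in the same order. The calculation starts from a barrier of 19.8 kcal/mol at B3LYP-D3(BJ)/def2-SVP in the gas phase, in electronic energy, above the minimum at the reactant end of the path. The change of basis set leaves a barrier of 18.4 kcal/mol at B3LYP-D3(BJ)/6-31G(d)//B3LYP-D3(BJ)/def2-SVP in the gas phase, in electronic energy, above the minimum at the reactant end of the path. The change of functional leaves a barrier of 20.4 kcal/mol at PBE0-D3(BJ)/def2-SVP//B3LYP-D3(BJ)/def2-SVP in the gas phase, in electronic energy, above the minimum at the reactant end of the path. The remaining two entries are a barrier of 20.9 kcal/mol at ωB97X-D/def2-TZVP//B3LYP-D3(BJ)/def2-SVP in the gas phase, in electronic energy, above the minimum at the reactant end of the path and a barrier of 25.8 kcal/mol at M06-2X/6-311+G(d,p)//B3LYP-D3(BJ)/def2-SVP in the gas phase, in electronic energy, above the minimum at the reactant end of the path.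

The second question takes the levels in the same sequence. The starting entry is a 7.7 kcal/mol reaction energy at B3LYP-D3(BJ)/def2-SVP in the gas phase, in electronic energy, between the minima at the two ends of the path. Next comes a 4.8 kcal/mol reaction energy at B3LYP-D3(BJ)/6-31G(d)//B3LYP-D3(BJ)/def2-SVP in the gas phase, in electronic energy, between the minima at the two ends of the path, and then a 6.2 kcal/mol reaction energy at PBE0-D3(BJ)/def2-SVP//B3LYP-D3(BJ)/def2-SVP in the gas phase, in electronic energy, between the minima at the two ends of the path. The remaining two entries are a -3.1 kcal/mol reaction energy at ωB97X-D/def2-TZVP//B3LYP-D3(BJ)/def2-SVP in the gas phase, in electronic energy, between the minima at the two ends of the path and a 10.3 kcal/mol reaction energy at M06-2X/6-311+G(d,p)//B3LYP-D3(BJ)/def2-SVP in the gas phase, in electronic energy, between the minima at the two ends of the path.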